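All the forecaster had to go on was the drawing, the list of bonds that change, the level and the medium; it saw no number from the calculation. So start where it started, with the structures: `C=[C:3]([O:8][C:7](=O)C#N)[CH2:9]C>>C[CH2:9][C:7](=O)C#N.C=[C:3]=[O:8]`. Read the reactant from the middle outward. C3 is one end of a carbon-carbon double bond, and it carries two further groups: O8 and the ethyl group, attached through C9. O8 is tied to C7, a carbonyl carbon that also bears the cyano group. Going from left to right, C9-C7 forms, C9-C3 breaks, C7-O8 breaks, and C3-O8 rises to a double bond. One molecule goes in and two come out. At the transition state, C9, C3, O8 and C7 make up a ring of four atoms.

The forecaster reasoned that a shift through so small a ring would overlap poorly. An ethyl group should migrate poorly too, since it could not bridge well. The forecaster thought the cyano group on C7 would ease the step, since it would make that carbon strongly electrophilic. A figure for the barrier was guessed from these points. For the geometry, the forecaster reasoned that both partial bonds would stay long in so tight a ring. C9-C3 should be stretched but still partly bonded at the saddle point. C9-C7 should be somewhat longer, since C9 would have to travel across the short bridge through O8. The forecaster pictured a transition state sitting midway, with C7-O8 breaking and C3-O8 forming its double bond in concert.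

Now for the calculation. For the energies, unless something else is named, an energy here is an electronic energy at B3LYP-D3(BJ)/def2-SVP in the gas phase, and a barrier is counted from the minimum at the reactant end of the path. For this shift of C9, the calculation gives a barrier in electronic energy above the minimum at the reactant end of the path at B3LYP-D3(BJ)/def2-SVP in the gas phase that comes to 94.7 kcal/mol. The blind forecast of 52.0 kcal/mol for the barrier in electronic energy above the minimum at the reactant end of the path at B3LYP-D3(BJ)/def2-SVP in the gas phase lies 42.7 kcal/mol under the calculated value. The balance of the whole step is a reaction energy in electronic energy between the minima at the two ends of the path at B3LYP-D3(BJ)/def2-SVP in the gas phase that comes to 12.7 kcal/mol.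

Next, the geometry, beginning with the bond that C9 leaves. The optimised structures have C9-C3 measuring 1.51 Å at the reactant end of the path, then C9-C3 measuring 1.96 Å at the transition state. The forecast of 2.10 Å for C9-C3 is 0.14 Å longer than the calculated value and counts as a hit. Over on C7, the path ends with C9-C7 measuring 1.51 Å at the product end of the path, and the saddle point has C9-C7 measuring 1.95 Å at the transition state. The forecast of 2.20 Å for C9-C7 is 0.25 Å longer than the calculated value. Side by side, C9-C7 at the transition state, 1.95 Å, and C9-C3, 1.96 Å, are about the same. The link to O8 comes next, with C7-O8 measuring 1.33 Å at the reactant end of the path, then C7-O8 measuring 1.81 Å at the transition state.

Lengths are one way to follow the bonds, and electron counts are another. Here, by bond order is meant the Wiberg bond order in the IAO basis, by charge the IAO charge. Start with the moving carbon: the calculation has C9 with a charge of -0.25 e at the reactant end of the path, against C9 with a charge of -0.34 e at the transition state. For the atom it leaves, the pair is C3 with a charge of 0.20 e at the reactant end of the path and C3 with a charge of 0.35 e at the transition state. On the oxygen, the pair is O8 with a charge of -0.29 e at the reactant end of the path and O8 with a charge of -0.37 e at the transition state. The receiving carbon has C7 with a charge of 0.50 e at the reactant end of the path and C7 with a charge of 0.44 e at the transition state.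

What does the saddle point look like in terms of bonding? Its structure has C9-C7 with a bond order of 0.46, C9-C3 with a bond order of 0.44 and C7-O8 with a bond order of 0.38. Between the two bonds that are breaking, the bond order of C7-O8 at the transition state, 0.38, is smaller than that of C9-C3, 0.44. The link between the ketene-forming atoms shows C3-O8 with a bond order of 1.41 at the transition state. Along the path the bonds change in one stage.

How far along is each bond? C9-C7 stands at 46% of its change in bond order at the transition state, C9-C3 stands at 57% of its change in bond order and C7-O8 stands at 65% of its change in bond order. On average the three forming and breaking bonds stand at 56% of their change in bond order. The blind forecast that the transition state would be central holds: the saddle point is central.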